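`O=c1o[cH:2][cH:8][cH:6][cH:7]1.C1CC1[CH:5]=[CH2:9]>>O=C1O[C@@H:2]2[CH:8]=[CH:6][C@H:7]1[C@@H:5](C1CC1)[CH2:9]2`

`O=c1o[cH:2][cH:8][cH:6][cH:7]1.CN(C)C(=O)[CH:5]=[CH2:9]>>CN(C)C(=O)[C@H:5]1[C@@H:7]2C(=O)O[C@@H:2]([CH:8]=[CH:6]2)[CH2:9]1`

Read from left to right, both reactions drawn here are of one class: each is a Diels-Alder reaction of a 2-pyrone with an alkene.

Same in both: the pyrone, a six-membered ring holding one ring oxygen with a carbonyl carbon next to it. The other four ring atoms run C2, C8, C6, C7; C2 sits on the ring oxygen and C7 on the carbonyl carbon. These four are the diene, with C2 and C7 as its ends. The partner in both is an alkene with one group on it: C5 double-bonded to C9, where C9 is a methylene end. Two bonds form, C7-C5 and C2-C9, and no bond breaks. C5-C9 drops to a single bond, as do C7-C6 and C8-C2, while C6-C8 rises to a double bond.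

The one change is the group on C5, an atom that gains a bond. In the cyclopropyl member that group is a three-membered carbon ring, joined to C5 through one ring carbon. In the dimethylcarbamoyl member it is an amide group, joined to C5 through its carbonyl carbon, with two methyls on the nitrogen. Each product is a bridged bicyclic lactone with C2 and C7 as bridgeheads, linked by three two-atom bridges: the ring oxygen with the carbonyl carbon, C8 with C6, and C9 with C5, which keeps the group.

The barriers are given at B3LYP-D3(BJ)/def2-SVP, in the gas phase, all of them; gaps of 1.0 kcal/mol or less are left uncalled; no structure is optimised anew for the other kind of energy: geometries and harmonic frequencies are those of B3LYP-D3(BJ)/def2-SVP; for either member a barrier is the height above the separated molecules; zero-point-corrected means that the zero-point energy of the harmonic vibrations is added to the electronic energy.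

In electronic energy one finds a barrier of 16.4 kcal/mol for the cyclopropyl member and of 9.5 kcal/mol for the dimethylcarbamoyl member: the two lie 6.9 kcal/mol apart, and the dimethylcarbamoyl member has the lower barrier.

The cyclopropyl member's barrier stands at 17.9 kcal/mol and the dimethylcarbamoyl member's at 11.3 kcal/mol in the zero-point-corrected energy; between the two lies a gap of 6.6 kcal/mol, the dimethylcarbamoyl member being the lower.

Between electronic energy and the zero-point-corrected energy the two barriers move by +1.5 kcal/mol (the cyclopropyl member) and +1.8 kcal/mol (the dimethylcarbamoyl member); the gap between the two, counted as the dimethylcarbamoyl member's barrier less the cyclopropyl member's, changes from -6.9 kcal/mol to -6.6 kcal/mol, by 0.3 kcal/mol.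

Among 183 counted pairs that 132 reactions of the class form, barriers move by 1.5 kcal/mol in the median, gaps by 0.1 kcal/mol, each taken without its sign; in eight of ten pairs the gap moves by 0.2 kcal/mol at most; 132 of the pairs have a gap that is called in electronic energy: in the zero-point-corrected energy the order is kept in 130 of these, turned round in none and too close to call in 2; this pair is one of those counted.

If a further pair of this class is in question, carry the gap over from electronic energy to the zero-point-corrected energy unchanged and allow 0.2 kcal/mol, which covers eight cases of ten; the barriers themselves move at least twice as far: 1.5 kcal/mol in the median against 0.1 kcal/mol; these numbers leave aside how near the harmonic treatment comes to the truth.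

This pair's own move of the gap, 0.3 kcal/mol, lies beyond the 0.2 kcal/mol that covers eight cases of ten; the dimethylcarbamoyl member has the lower barrier in electronic energy and in the zero-point-corrected energy alike: the order holds.

How often such an estimate holds was counted on some computed cases of the class; for further cases it may hold less often.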